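`C[C:3]1(C)[C:1](c2ncco2)=[CH:4][CH2:8][S:2]1(=O)=O`

A: When someone quotes the barrier of this step, which number do they mean?

B: Start with the bonds: C3-S2 and C8-S2 both break in `C[C:3]1(C)[C:1](c2ncco2)=[CH:4][CH2:8][S:2]1(=O)=O>>C[C:3](C)=[C:1](c1ncco1)[CH:4]=[CH2:8].O=[S:2]=O`. No new bond joins atoms that stood apart. The step drawn here, read from left to right, is a cheletropic loss of sulfur dioxide from a 3-sulfolene to a diene. The reactant is a five-membered ring holding one sulfur and four carbons. C3 carries two methyl groups, C1 carries an oxazole ring, and S2 carries two oxygens, which it takes along when it leaves. Along the way C3-C1 rises to a double bond, C4-C8 rises to a double bond, and C1-C4 drops to a single bond.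

Between those two ends lies a saddle point. How high does it stand? Does its height change with the kind of energy we quote? And from which point does the count start? Let us take these in turn.

The level is ωB97M-V/def2-TZVP//B3LYP-D3(BJ)/def2-SVP in the gas phase, the energies are given in electronic energy and a barrier is counted from the reactant at its lowest located minimum, unless something else is named. Take the bare electronic energy first: the step has a 38.1 kcal/mol barrier above the reactant at its lowest located minimum, in electronic energy at ωB97M-V/def2-TZVP//B3LYP-D3(BJ)/def2-SVP in the gas phase. The next kind of energy brings a 36.0 kcal/mol barrier above the reactant at its lowest located minimum, in electronic energy with zero-point energy at ωB97M-V/def2-TZVP//B3LYP-D3(BJ)/def2-SVP in the gas phase. Then comes a 36.4 kcal/mol barrier above the reactant at its lowest located minimum, in enthalpy at ωB97M-V/def2-TZVP//B3LYP-D3(BJ)/def2-SVP in the gas phase. The move to free energy brings a 35.4 kcal/mol barrier above the reactant at its lowest located minimum, in free energy (harmonic, 1 atm) at ωB97M-V/def2-TZVP//B3LYP-D3(BJ)/def2-SVP in the gas phase. A treatment of the low modes after Grimme gives a 35.5 kcal/mol barrier above the reactant at its lowest located minimum, in free energy (low modes after Grimme, 1 atm) at ωB97M-V/def2-TZVP//B3LYP-D3(BJ)/def2-SVP in the gas phase.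

The standard state of a free energy names the reference condition at which each species is taken to stand, a fixed pressure for a gas and a fixed concentration for a dissolved species. At the other standard state the harmonic treatment gives a 35.4 kcal/mol barrier above the reactant at its lowest located minimum, in free energy (harmonic, 1 M) at ωB97M-V/def2-TZVP//B3LYP-D3(BJ)/def2-SVP in the gas phase. The low-mode treatment gives a 35.5 kcal/mol barrier above the reactant at its lowest located minimum, in free energy (low modes after Grimme, 1 M) at ωB97M-V/def2-TZVP//B3LYP-D3(BJ)/def2-SVP in the gas phase.

Now the starting point. Our step begins from one molecule, with one partner only. The minimum at the reactant end of the path is a starting point of its own, and from it the step shows a 38.1 kcal/mol barrier above the minimum at the reactant end of the path, in electronic energy at ωB97M-V/def2-TZVP//B3LYP-D3(BJ)/def2-SVP in the gas phase.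

The path ends with a reaction energy that comes to 15.9 kcal/mol between the minima at the two ends of the path, in electronic energy at ωB97M-V/def2-TZVP//B3LYP-D3(BJ)/def2-SVP in the gas phase. The step also carries a reaction energy that comes to 3.8 kcal/mol between the minima at the two ends of the path, in electronic energy at B3LYP-D3(BJ)/def2-SVP in the gas phase.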